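Across the step every bond stays in place: the same atoms are joined at the start and at the end, and the same drawing serves for both. The question sets a pair of molecules side by side, `[C:1]([C@H:7](CCNC(=O)N1CCC(c2cc(-c3cccc(c3Cl)Cl)nn2C)CC1)N=C([NH2:6])N)(=[O:5])[N:3]([CH3:2])[CH3:4]`, compound P, and `N#[C:10]/[C:8](=C\c1ccc(Nc2nc3c([nH]cc3C(C(C)(C)C)=O)nc2)cc1)[C:11](=[O:13])[N:12]([CH3:14])[CH3:9]`, compound Q. Each shows a turn about the bond from carbon to nitrogen of a tertiary amide. At the moving part the drawings are alike: a carbonyl carbon holds an oxygen and a nitrogen, and that nitrogen carries a pair of methyl groups. The source of the energies and coordinates is a neural network potential, OrbMol v2. The drawings part at the remaining bond of the carbonyl carbon. In compound P, C1 is bonded to C7, a saturated stereocentre that bears a guanidine group, and H6 sits on a nitrogen of that group; a chain from C7 leads on to a urea, a saturated nitrogen ring and a pyrazole carrying a dichlorophenyl group. In compound Q, C11 is bonded to C8, an alkene carbon that also holds the nitrile carbon C10; the alkene leads on to a benzene ring, and an amine nitrogen links that ring to a fused ring system bearing a tert-butyl ketone. What does each turn cost, and what moves with it? Gas-phase electronic energy is meant, counted from the starting form. The path climbs to a saddle point 18.3 kcal/mol above the start for compound P. One starting conformer of each molecule was followed. C2 and C4 of compound P trade places: C2 is on the side of O5 before the turn, C4 after the turn. At the saddle point C1-N3 of compound P comes to 1.45 Å; it is 1.35 Å before the turn and 1.38 Å after the turn. At the transition state H6···O5 of compound P comes to 2.9 Å; it is 2.2 Å before the turn and 3.0 Å after the turn. A turn about C1-C7 of compound P comes with the motion. The second minimum of compound P sits 4.1 kcal/mol above the first. OrbMol v2 was fitted to ωB97M-V/def2-TZVPD. The second path runs through the same kind of atoms, with the methyl groups on N12 and the carbonyl oxygen O13. The side of O13 of compound Q is held by C9 before the turn and by C14 after the turn. The drawing makes C9 and C14 of compound Q equivalent: the two ends differ only in how the rest is folded. The path over the top crosses a 13.1 kcal/mol barrier for compound Q. C11-N12 of compound Q moves from 1.36 Å through 1.43 Å at the transition state to 1.36 Å. The angle sum at N12 of compound Q moves from 358° through about 330° in the transition structure to 358°. At the saddle point the dihedral angle O13-C11-N12-C9 of compound Q comes to 62°; it is about 5° before the turn and about 160° after the turn. The dihedral angle O13-C11-N12-C14 of compound Q reads -62° at the saddle, against about -160° before the turn and about -5° after the turn. At the transition state C9 and C14 of compound Q straddle the carbonyl plane and lean toward O13. A turn about C11-C8 of compound Q comes with the motion. Before the turn the tilt about C11-C8, counted from flat, of compound Q is about 35°, at the transition state about 0°, after the turn about 35°. Before the turn C11-C8 of compound Q is 1.51 Å, at the saddle point 1.49 Å, after the turn 1.51 Å. C11-O13 of compound Q reads 1.21 Å at the transition state, against 1.22 Å before the turn and 1.22 Å after the turn. The end of compound Q lies at 0.0 kcal/mol against the start, which counts as level. Each molecule has one computed saddle point here, and others may exist. The barriers can now be set against each other. Compound Q passes over a barrier 5.2 kcal/mol lower than that of compound P. At the carbonyl carbon the neighbours stand apart: C7 is a saturated carbon with a nitrogen on it, C8 an alkene carbon with a nitrile on it. These are different molecules, so a gap in barrier need not come from the axis alone.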